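`FC(F)(F)[C:3]#[N+:8][O-:5].CO[C:7]1=[CH:6]CCC1=O`

Five atoms make up the ring in which the bonds change at the saddle point: C3, N8 and O5 of the one molecule, C6 and C7 of the other. The whole step is `FC(F)(F)[C:3]#[N+:8][O-:5].CO[C:7]1=[CH:6]CCC1=O>>CO[C@:7]12C(=O)CC[C@H:6]1[O:5][N:8]=[C:3]2C(F)(F)F`.

What does each molecule bring? In `FC(F)(F)[C:3]#[N+:8][O-:5]` the carbon C3 carries the trifluoromethyl group and is drawn with a triple bond to N8, which bears the positive formal charge; O5 bears the negative one. In `CO[C:7]1=[CH:6]CCC1=O` the carbon C7 carries the methoxy group and stands next to the ketone carbon, while C6 carries a hydrogen atom.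

Which bonds must change? C3-C7 forms and O5-C6 forms. C3-N8 drops to a double bond, and C7-C6 drops to a single bond. The product `CO[C@:7]12C(=O)CC[C@H:6]1[O:5][N:8]=[C:3]2C(F)(F)F` has the new heterocycle fused to the carbocycle along C7-C6.

Where do the geometries come from? The saddle point and the minima on both sides were optimised at B3LYP-D3(BJ)/def2-SVP in the gas phase; every other level enters as a single point on those geometries. How high is the barrier, and what does the named level do to the number? For the convention, barriers are counted from the separated molecules; unless something else is named they are given in electronic energy, in the gas phase, at B3LYP-D3(BJ)/def2-SVP.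

What happens when only the basis set is exchanged? According to the calculation, in electronic energy in the gas phase, the change from B3LYP-D3(BJ)/def2-SVP to B3LYP-D3(BJ)/6-31G(d)//B3LYP-D3(BJ)/def2-SVP lowers the barrier, counted from the separated molecules, by 2.1 kcal/mol.

What of the second level with that basis set? Here in electronic energy in the gas phase, the change from B3LYP-D3(BJ)/def2-SVP to M06-2X/6-31G(d)//B3LYP-D3(BJ)/def2-SVP raises the barrier, counted from the separated molecules, by 4.6 kcal/mol.

And the level that keeps the basis set of the geometry? For it, in electronic energy in the gas phase, the change from B3LYP-D3(BJ)/def2-SVP to PBE0-D3(BJ)/def2-SVP//B3LYP-D3(BJ)/def2-SVP raises the barrier, counted from the separated molecules, by 1.4 kcal/mol.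

One level remains. For this saddle point, in electronic energy in the gas phase, the change from B3LYP-D3(BJ)/def2-SVP to ωB97X-D/def2-TZVP//B3LYP-D3(BJ)/def2-SVP raises the barrier, counted from the separated molecules, by 10.3 kcal/mol.

What are the barriers themselves? The geometry's own level yields a barrier of 8.6 kcal/mol in electronic energy above the separated molecules at B3LYP-D3(BJ)/def2-SVP in the gas phase. The single points then give a barrier of 6.5 kcal/mol in electronic energy above the separated molecules at B3LYP-D3(BJ)/6-31G(d)//B3LYP-D3(BJ)/def2-SVP in the gas phase. Next stands a barrier of 13.2 kcal/mol in electronic energy above the separated molecules at M06-2X/6-31G(d)//B3LYP-D3(BJ)/def2-SVP in the gas phase. The computed energies give a barrier of 10.0 kcal/mol in electronic energy above the separated molecules at PBE0-D3(BJ)/def2-SVP//B3LYP-D3(BJ)/def2-SVP in the gas phase. The list of levels ends with a barrier of 18.9 kcal/mol in electronic energy above the separated molecules at ωB97X-D/def2-TZVP//B3LYP-D3(BJ)/def2-SVP in the gas phase.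

How much energy separates the two sides of the step? The optimisation level finds a reaction energy of -38.0 kcal/mol in electronic energy between the separate, relaxed molecules of the two sides at B3LYP-D3(BJ)/def2-SVP in the gas phase. In the same order of levels come a reaction energy of -41.7 kcal/mol in electronic energy between the separate, relaxed molecules of the two sides at B3LYP-D3(BJ)/6-31G(d)//B3LYP-D3(BJ)/def2-SVP in the gas phase and a reaction energy of -48.9 kcal/mol in electronic energy between the separate, relaxed molecules of the two sides at M06-2X/6-31G(d)//B3LYP-D3(BJ)/def2-SVP in the gas phase. The remaining two single points give a reaction energy of -43.2 kcal/mol in electronic energy between the separate, relaxed molecules of the two sides at PBE0-D3(BJ)/def2-SVP//B3LYP-D3(BJ)/def2-SVP in the gas phase and a reaction energy of -37.5 kcal/mol in electronic energy between the separate, relaxed molecules of the two sides at ωB97X-D/def2-TZVP//B3LYP-D3(BJ)/def2-SVP in the gas phase.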